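Student: When these two molecules join into a ring, what happens to the bonds along the way, and how high is the hill?

Start with what the drawings show. One partner is `CC(=O)[C:8]#[N+:3][O-:5]`. Its reacting unit is a chain of three atoms, C8, N3 and O5. C8 carries an acetyl group, N3 bears a formal positive charge and O5 a formal negative one. The other partner is `CN(C)[CH:9]=[CH2:4]`, an alkene. C9 carries the dimethylamino group, and C4 is an unsubstituted methylene end. The product is `CC(=O)[C:8]1=[N:3][O:5][C@H:9](N(C)C)[CH2:4]1`, a ring of five atoms as drawn.

Now compare the two sides of the equation. C8-C4 forms and O5-C9 forms, so the ring closes through these two new bonds. C8-N3 is drawn triple in the starting material and double in the product. C4-C9 drops to a single bond. In the product the oxygen sits next to the carbon that holds the dimethylamino group, and the acetyl-bearing carbon sits next to the methylene carbon. The whole change reads `CC(=O)[C:8]#[N+:3][O-:5].CN(C)[CH:9]=[CH2:4]>>CC(=O)[C:8]1=[N:3][O:5][C@H:9](N(C)C)[CH2:4]1`.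

That leaves questions the drawings do not settle. Where on the path does the transition state lie? Do the two new bonds change in one go, or one and then the other? How high is the barrier?

Two conventions are needed for what comes next. For energies, barriers are counted from the complex of the two partners; unless something else is named they are given in electronic energy, in the gas phase, at B3LYP-D3(BJ)/def2-SVP. For the bonds, the bond orders are of Wiberg's kind, in the IAO basis.

Walk the path from the reactant end, and keep your eye on the two pairs of atoms that are to be joined, carbon to carbon and oxygen to carbon. Look at both distances and at the energy: 1% into the stretch of the path in which the bonds change, the electronic energy at B3LYP-D3(BJ)/def2-SVP in the gas phase stands at 6.0 kcal/mol above the complex of the two partners; C8-C4 is 2.59 Å long (bond order 0.08), O5-C9 is 3.31 Å long (0.02).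

Next, ask where the top of the hill stands. In the calculation, the transition state comes at 15% of the stretch of the path in which the bonds change. The climb along this path comes out as a barrier of 7.4 kcal/mol in electronic energy above the complex of the two partners at B3LYP-D3(BJ)/def2-SVP in the gas phase. A second energy evaluation on the same geometries yields a barrier of 10.6 kcal/mol in electronic energy above the complex of the two partners at ωB97M-V/def2-TZVP//B3LYP-D3(BJ)/def2-SVP in the gas phase.

Then move on past the top and look again at the same two pairs of atoms, once more with lengths, bond orders and energy side by side: 24% into the stretch of the path in which the bonds change, the electronic energy at B3LYP-D3(BJ)/def2-SVP in the gas phase stands at 6.1 kcal/mol above the complex of the two partners; C8-C4 is 2.10 Å long (bond order 0.40), O5-C9 is 3.05 Å long (0.09).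

What remains is your question about the sequence of the two ring-closing bonds, and the computed path settles it: along the path C8-C4 changes before O5-C9.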